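Begin with what the forecaster could see: the structures of the step, the bonds that change, the level and the medium. It could see no number from the calculation, neither an energy nor a length. The step as drawn is `COC(=O)[C:8]1=[CH:1][C@@H:6]2[C:4](=O)[O:9][C@H:10]1[C:3](C(F)(F)F)=[C:5]2C>>COC(=O)[c:8]1[cH:1][cH:6][c:5](C)[c:3](C(F)(F)F)[cH:10]1.O=[C:4]=[O:9]`. As drawn, from left to right, this step is a retro-Diels-Alder loss of carbon dioxide from the bicyclic adduct of a 2-pyrone and an alkyne.

On the left-hand side, the carbocycle is a six-membered ring of C1, C6, C5, C3, C10 and C8, drawn with double bonds at C1-C8 and C5-C3. C6 and C10 are the two bridgeheads. A bridge of two atoms joins them: C4, which carries a carbonyl oxygen, and O9. The ester group sits on C8, the trifluoromethyl group on C3 and the methyl group on C5. C1, C6 and C10 each carry one hydrogen. Two bonds break, C6-C4 and C10-O9. C4 and O9 leave with the carbonyl oxygen as carbon dioxide. The six ring carbons stay behind as a benzene ring that keeps all three substituents.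

From these structures the forecaster reasoned that the driving force should be enormous, with a benzene ring formed and a very stable small molecule released. It concluded that such a strongly exothermic fragmentation should have a transition state resembling the reactant. It expected only moderate stretching of the breaking bonds and an early transition state. The forecaster thought the carbon-oxygen bond to be the weaker and more polarizable of the two. It expected the alkene bearing C3 and the ester on C8 to assist the cleavage at C10. The forecaster guessed a length for each of the two bonds at the transition state, with C6-C4 the longer. The forecaster reasoned that fragmentations of this type should be thermally accessible and that the large energy release should keep the transition state low. From this it guessed a figure for the barrier.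

Now to the calculation, beginning with the two bonds that break. The optimised structures have C6-C4 measuring 1.55 Å at the reactant end of the path and C6-C4 measuring 1.78 Å at the transition state. The forecast of 2.30 Å for C6-C4 is 0.52 Å longer than the calculated value. On the oxygen side of the bridge stand C10-O9 measuring 1.46 Å at the reactant end of the path and C10-O9 measuring 1.90 Å at the transition state. The forecast of 2.10 Å for C10-O9 is 0.20 Å longer than the calculated value.

The look of the saddle point is the next question. Charges are IAO charges and bond orders are Wiberg bond orders in the IAO basis, at B3LYP-D3(BJ)/def2-SVP. The two breaking bonds appear as C6-C4 with a bond order of 0.62 at the transition state and C10-O9 with a bond order of 0.46. Around the ring, the same structure has C6-C1 with a bond order of 1.13, C6-C5 with a bond order of 1.09 and C8-C10 with a bond order of 1.14. The rest of the ring shows C10-C3 with a bond order of 1.16, C1-C8 with a bond order of 1.62 and C5-C3 with a bond order of 1.60. Inside the departing unit stands O9-C4 with a bond order of 1.41. The bridge atoms carry charges as well. The oxygen appears as O9 with a charge of -0.33 e at the reactant end of the path and O9 with a charge of -0.39 e at the transition state. Its carbon partner appears as C4 with a charge of 0.52 e at the reactant end of the path and C4 with a charge of 0.53 e at the transition state. C6-C4 has covered 31% of the way to its product bond order, and C10-O9 has covered 49% of the way to its product bond order. On average the two breaking bonds stand at 40% of their change in bond order. The blind forecast that the transition state would be early does not hold: this is a central transition state. Along the path the bonds change in one stage.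

Energies come at the end. Energies are given in electronic energy with zero-point energy at ωB97M-V/def2-TZVP//B3LYP-D3(BJ)/def2-SVP in the gas phase, unless something else is named, and a barrier is counted from the minimum at the reactant end of the path. The whole step comes with a reaction energy of -48.4 kcal/mol in electronic energy with zero-point energy between the minima at the two ends of the path at ωB97M-V/def2-TZVP//B3LYP-D3(BJ)/def2-SVP in the gas phase. The climb to the saddle point comes out as a barrier of 17.2 kcal/mol in electronic energy with zero-point energy above the minimum at the reactant end of the path at ωB97M-V/def2-TZVP//B3LYP-D3(BJ)/def2-SVP in the gas phase. The blind forecast of 27.0 kcal/mol for the barrier in electronic energy with zero-point energy above the minimum at the reactant end of the path at ωB97M-V/def2-TZVP//B3LYP-D3(BJ)/def2-SVP in the gas phase lies 9.8 kcal/mol over the calculated value.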